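`CC[C:5]#[N+:4][N-:7]C.N#C[C:2]#[C:8]C#N>>CC[c:5]1[n:4][n:7](C)[c:8](C#N)[c:2]1C#N`

`C[N-:7][N+:4]#[C:5]C(F)(F)F.N#C[C:2]#[C:8]C#N>>C[n:7]1[n:4][c:5](C(F)(F)F)[c:2](C#N)[c:8]1C#N`

The two reactions shown share their class: either one, taken from left to right as drawn, is a 1,3-dipolar cycloaddition of a nitrile imine to an alkyne.

In both the ethyl member and the trifluoromethyl member, the left-hand side holds the same alkyne, `N#C[C:2]#[C:8]C#N`, whose triple bond joins C2 and C8, each of these carbons bearing a cyano group. Its partner in both is a nitrile imine in which C5 is triple-bonded to N4, and N4 is bonded to N7, which bears a methyl group; N4 has the formal positive charge and N7 the formal negative one. The right-hand side of each member is a single molecule with no formal charges, built on a ring of five atoms in the sequence C5, N4, N7, C8, C2. The new bonds are C5-C2 and N7-C8, and these two bonds close the ring. The triple bonds between C5 and N4 and between C2 and C8 are gone, and each of these atom pairs remains joined as a ring bond. The one group that is changed stands on C5: the ethyl member has an ethyl group there, the trifluoromethyl member a trifluoromethyl group. On both sides of each reaction, that group is bonded directly to C5, an atom whose bonds change.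

A difference of 1.0 kcal/mol or less is too close to call; above that, the lower reaction energy is the more negative or less positive one; both reaction energies are defined alike: the difference between the separate, relaxed molecules of the two sides, with the left-hand side subtracted; the four reaction energies are electronic energies, computed for the gas phase; reactants and products keep the structures optimised at B3LYP-D3(BJ)/def2-SVP, at whichever level their energy is computed. The reaction energies at B3LYP-D3(BJ)/def2-SVP are -114.8 kcal/mol (the ethyl member) and -113.2 kcal/mol (the trifluoromethyl member), so that the ethyl member lies 1.6 kcal/mol lower. The ethyl member has a reaction energy of -108.3 kcal/mol at B3LYP-D3(BJ)/def2-TZVP, the trifluoromethyl member one of -105.1 kcal/mol: the ethyl member is lower in reaction energy by 3.2 kcal/mol. On paper, the trifluoromethyl member's reaction forwards and the ethyl member's backwards add up to an exchange, whose energy is the trifluoromethyl member's reaction energy less the ethyl member's. The ethyl member's reaction energy shifts by +6.5 kcal/mol between B3LYP-D3(BJ)/def2-SVP and B3LYP-D3(BJ)/def2-TZVP; the trifluoromethyl member's shifts by +8.1 kcal/mol; the difference reads +1.6 kcal/mol at B3LYP-D3(BJ)/def2-SVP and +3.2 kcal/mol at B3LYP-D3(BJ)/def2-TZVP and so changes by 1.6 kcal/mol. For this class the count runs over 114 pairs, which draw on 136 reactions: by size, reaction energies shift by 8.6 kcal/mol in the median and differences change by 0.5 kcal/mol; eight in ten differences change by no more than 0.9 kcal/mol; ranking is possible at B3LYP-D3(BJ)/def2-SVP for 87 pairs: at B3LYP-D3(BJ)/def2-TZVP the ranking comes out the same in 85, opposite in none, too close to call in 2; this pair is part of that count. On a further pair from this class, the difference at B3LYP-D3(BJ)/def2-TZVP can be put equal to the one at B3LYP-D3(BJ)/def2-SVP, a rule that is off by 0.9 kcal/mol or less eight times out of ten; of the 87 ranked pairs the ranking survives in 85; single reaction energies are shifted at least twice as much, 8.6 kcal/mol against 0.5 kcal/mol in the median; the accuracy of either level is not what these counts test. Carried over unchanged, this pair's difference would be off by 1.6 kcal/mol, outside the 0.9 kcal/mol allowed; and the ethyl member keeps the lower reaction energy from B3LYP-D3(BJ)/def2-SVP to B3LYP-D3(BJ)/def2-TZVP.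

How often such an estimate holds was counted on some computed cases of the class; for further cases it may hold less often.

The reaction energies are better taken from ωB97M-V/def2-TZVP, which on the same geometries gives -121.6 kcal/mol for the ethyl member and -119.3 kcal/mol for the trifluoromethyl member.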